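What did the forecaster have to go on? Only the drawn structures, the list of bonds that change, and the method to be used; it saw none of the energies, lengths or bond orders. The reactant is `C=C(C=C(O)O)CC`, with labels `C=[C:7]([CH:8]=[C:1](O)O)[CH2:2][CH3:3]`. An ethyl group, C2 and C3, hangs on C7, and H3 is a hydrogen on C3. C7 is joined to C8, and C8 to C1, the carbon that carries the two hydroxyl groups. The products are `[CH2:3]=[CH2:2]` and `C=[C:7]=[CH:8][CH:1](O)O`. Reading one side against the other, C3-H3 breaks, C2-C7 breaks, and C1-H3 forms. The reacting atoms C1, C8, C7, C2, C3 and H3 close a ring of six.

What did the forecaster make of this? The forecaster pictured a single cyclic hydrogen shift that expels the two-carbon fragment. It reasoned that the two oxygens on C1 should help that carbon take up H3, and that this should bring the barrier down. The forecaster argued that the products should lie above the reactant, since a conjugated diene would be traded for an allene and a separate alkene. The forecaster concluded that the breaking of bonds would have to go a long way before the new double bonds could pay anything back. It therefore expected a late transition state, with C2-C7 stretched beyond a normal single bond and H3 past the midpoint on its way to C1.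

What has to be known to test this? To begin with, the geometry. Where the path starts, the calculation gives C2-C7 measuring 1.52 Å at the reactant end of the path and C3-H3 measuring 1.10 Å. At the saddle point it gives C1-H3 at 1.26 Å and C3-H3 at 1.52 Å and C2-C7 at 2.11 Å at the transition state. For scale, the finished bond appears as C1-H3 measuring 1.11 Å at the product end of the path.

How far has each bond changed there? A word on definitions comes before any answer: the bond orders are of Wiberg's kind, in the IAO basis and the charges are IAO charges. The calculation then gives a C1-H3 bond order of 0.58 at the transition state, a C3-H3 bond order of 0.33 and a C2-C7 bond order of 0.42. As an average, the three forming and breaking bonds have made 63% of their change in bond order on average. The calculation also gives a synchronicity of 0.96 at the transition state, and the path has a single stage.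

Does charge build up on the migrating hydrogen? The calculation gives H3 with a charge of 0.12 e at the reactant end of the path and H3 with a charge of 0.13 e at the transition state.

How high is the climb, and where does the path end? The convention must be fixed beforehand: what follows is electronic energy at B3LYP-D3(BJ)/def2-SVP in the gas phase wherever nothing else is named, with each barrier counted from the minimum at the reactant end of the path. The calculation gives a 73.2 kcal/mol barrier in electronic energy above the minimum at the reactant end of the path at B3LYP-D3(BJ)/def2-SVP in the gas phase. For the whole step it gives a reaction energy of 42.7 kcal/mol in electronic energy between the minima at the two ends of the path at B3LYP-D3(BJ)/def2-SVP in the gas phase.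

Now the forecast, item by item. On the position of the saddle point: the blind forecast that the transition state would be late holds: this is a late transition state. On the carbon-carbon distance: the blind forecast of 2.15 Å for C2-C7 at the transition state came out 0.04 Å too long, which counts as a hit. On the distance from H3 to its new carbon: the forecast of 1.45 Å for C1-H3 came out 0.19 Å too long. On the energy: the blind forecast of 48.0 kcal/mol for the barrier in electronic energy above the minimum at the reactant end of the path at B3LYP-D3(BJ)/def2-SVP in the gas phase came out 25.2 kcal/mol too low.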